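`C=C/[CH:8]=[CH:2]\[CH:4]=[CH:3]/[CH2:6]c1ccc(C(F)(F)F)cc1`

H6-C8 has to form and H6-C6 has to break: the hydrogen H6 leaves C6, the carbon that bears the aryl ring with its trifluoromethyl group, and arrives at C8, four bonds along the carbon chain. The double bonds of the chain shift as well. C6-C3 rises to a double bond and C4-C2 rises to a double bond, while C3-C4 drops to a single bond and C2-C8 drops to a single bond. The vinyl group on C8 and the aryl ring on C6 stand outside this list of changing bonds. The step as a whole turns `C=C/[CH:8]=[CH:2]\[CH:4]=[CH:3]/[CH2:6]c1ccc(C(F)(F)F)cc1` into `C=CC/C=C\C=C\c1ccc(C(F)(F)F)cc1`. How high is the saddle point that connects these two structures? How far does that number move when the structures stay as they are and only the method for the energy changes? And does a solvent around the molecule move it?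

A number for a barrier needs a convention: unless something else is named, an energy here is an electronic energy at ωB97M-V/def2-TZVP on geometries from B3LYP-D3(BJ)/def2-SVP in the gas phase, and a barrier is counted from the reactant at its lowest located minimum. For the passage of H6 from C6 to C8, the calculation arrives at a 39.0 kcal/mol barrier in electronic energy above the reactant at its lowest located minimum at ωB97M-V/def2-TZVP//B3LYP-D3(BJ)/def2-SVP in the gas phase. That figure is one of several for the same saddle point. Five methods can be set side by side on one set of structures, and with the saddle point and the minima on both sides kept as optimised at B3LYP-D3(BJ)/def2-SVP, the barrier in electronic energy above the reactant at its lowest located minimum in the gas phase comes to 35.9 kcal/mol at B3LYP-D3(BJ)/def2-SVP, 38.7 kcal/mol at M06-2X/6-311+G(d,p), 39.2 kcal/mol at M06-2X/def2-TZVP, 34.9 kcal/mol at PBE0-D3(BJ)/def2-TZVP and 39.0 kcal/mol at ωB97M-V/def2-TZVP. Set against the method that supplied the geometries, in electronic energy in the gas phase, the change from B3LYP-D3(BJ)/def2-SVP to M06-2X/6-311+G(d,p)//B3LYP-D3(BJ)/def2-SVP raises the barrier, counted from the reactant at its lowest located minimum, by 2.8 kcal/mol. In the same comparison with the other basis set, in electronic energy in the gas phase, the change from B3LYP-D3(BJ)/def2-SVP to M06-2X/def2-TZVP//B3LYP-D3(BJ)/def2-SVP raises the barrier, counted from the reactant at its lowest located minimum, by 3.3 kcal/mol.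

The remaining question concerns the medium, and the calculation offers three treatments of it. Going from the gas phase to a conductor-like polarizable continuum model of acetonitrile at B3LYP-D3(BJ)/def2-SVP, in electronic energy, moves the barrier, counted from the reactant at its lowest located minimum, by 0.9 kcal/mol, which counts as about the same. For the same saddle point, going from the gas phase to a conductor-like polarizable continuum model of toluene at B3LYP-D3(BJ)/def2-SVP, in electronic energy, moves the barrier, counted from the reactant at its lowest located minimum, by 0.5 kcal/mol, which counts as about the same, and going from the gas phase to the SMD (solvation model based on density) continuum model of toluene at B3LYP-D3(BJ)/def2-SVP, in electronic energy, moves the barrier, counted from the reactant at its lowest located minimum, by 0.4 kcal/mol, which counts as about the same.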